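On the left of `CCC(C)=[C:7]=[O:1].C[C:6](F)=[C:9]=O>>CC/C(C)=[C:7]1/[O:1][C:9](=O)[C@@:6]1(C)F`, an ethyl group and a methyl group sit on the carbon next to C7, and a methyl group and a fluorine sit directly on C6. As drawn, from left to right, this step is a [2+2] cycloaddition of two ketenes to a 4-alkylidene beta-lactone (the diketene type).

The molecule `CCC(C)=[C:7]=[O:1]` is a ketene. C7 is its central carbon, doubly bonded to O1 and doubly bonded to the end carbon that carries the ethyl and methyl groups. The molecule `C[C:6](F)=[C:9]=O` is a ketene as well. Its central carbon is C9, which holds one double bond to an unlabelled oxygen and another to C6. C6 is the end carbon of this ketene and carries the methyl group and the fluorine. Neither ketene has a hydrogen on its end carbon.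

Two bonds form. C6-C7 is a new carbon-carbon bond, joining the end carbon of the fluorine-bearing ketene to the central carbon of its partner. C9-O1 is a new carbon-oxygen bond, joining the central carbon of the fluorine-bearing ketene to the oxygen of its partner. C6-C9 drops to a single bond, and C7-O1 drops to a single bond. The ethyl-bearing ketene thus reacts through its carbon-oxygen double bond, and the fluorine-bearing ketene through its carbon-carbon double bond. The double bond from C7 to the end carbon with the ethyl and methyl groups and the double bond from C9 to its unlabelled oxygen stay as drawn.

What is new in `CC/C(C)=[C:7]1/[O:1][C:9](=O)[C@@:6]1(C)F` is a four-membered ring holding one oxygen. C6 is now a stereocentre, bearing its methyl group and fluorine beside two ring bonds.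

Barriers from the separated molecules, in electronic energy, in the gas phase, on geometries optimised at B3LYP-D3(BJ)/def2-SVP. Between B3LYP-D3(BJ)/def2-SVP and B3LYP-D3(BJ)/def2-TZVP this step's barrier moves by +3.4 kcal/mol: from 13.5 kcal/mol to 16.9 kcal/mol. Its class, 266 steps computed alike, has a median of +2.5 kcal/mol for that change, with eight of ten from +1.2 kcal/mol to +3.4 kcal/mol: this step lies at the upper edge of that span. For a next step of this class computed alike: add the class's median to the barrier at B3LYP-D3(BJ)/def2-SVP and allow for 1.3 kcal/mol: so near the sum came to the barrier at B3LYP-D3(BJ)/def2-TZVP in eight of ten or more of these steps. For this step too the sum came within the allowance: 16.0 kcal/mol, 0.9 kcal/mol from its barrier at B3LYP-D3(BJ)/def2-TZVP.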